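`CC(C)[C:5]#[CH:7].C[B:9](C)[Cl:6]`

I start with what is drawn. C5 carries an isopropyl group and C7 carries one hydrogen, and these two carbons share a triple bond. B9 carries two methyl groups and Cl6. The reaction is `CC(C)[C:5]#[CH:7].C[B:9](C)[Cl:6]>>CC(C)/[C:5](=[CH:7]/[Cl:6])[B:9](C)C`. The step drawn here, read from left to right, is a haloboration of an alkyne, boron and the halogen adding to one side over four centres.

Now I read the right side against the left. B9 sits on C5, the carbon with the isopropyl group. Cl6 sits on C7, the carbon with the hydrogen. So C5-B9 forms, C7-Cl6 forms and B9-Cl6 breaks. That makes two bonds formed and one broken. Each carbon of the triple bond takes one new partner. Cl6 is the atom that changes partner, from B9 to C7. B9 has three neighbours on the left: two methyl carbons and Cl6. On the right it has two methyl carbons and C5. C5 and C7 are joined by a triple bond on the left and by a double bond on the right. That double bond carries B9 and the isopropyl group on C5, and Cl6 and the hydrogen on C7. The two methyl groups stay on B9. The isopropyl group stays on C5. The hydrogen stays on C7. The four atoms I have to follow are C5, C7, B9 and Cl6.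

The drawing settles the connections and I commit to them. Heights and the course of the bonds are open. For those I turn to the calculation. What follows is electronic energy at B3LYP-D3(BJ)/def2-SVP in the gas phase, with each barrier counted from the complex of the two partners, wherever nothing else is named. By bond order is meant the Wiberg bond order in the IAO basis.

I take C5-B9 as the bond to watch, with C7-Cl6 and B9-Cl6 beside it. 25% into the stretch of the path in which the bonds change, the electronic energy at B3LYP-D3(BJ)/def2-SVP in the gas phase stands at 16.2 kcal/mol above the complex of the two partners; C5-B9 is 2.02 Å long (bond order 0.30), C7-Cl6 is 2.64 Å long (0.03), B9-Cl6 is 1.89 Å long (0.91).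

Where does the transition state lie? The transition state comes at 43% of the stretch of the path in which the bonds change. For the climb to that saddle point the calculation gives a barrier that comes to 21.5 kcal/mol in electronic energy above the complex of the two partners at B3LYP-D3(BJ)/def2-SVP in the gas phase. Beside it stands a barrier that comes to 23.5 kcal/mol in electronic energy above the complex of the two partners at ωB97M-V/def2-TZVP//B3LYP-D3(BJ)/def2-SVP in the gas phase.

How far have the three bonds come at that saddle point? At the transition state the three forming and breaking bonds stand, on average, at 45% of their change in bond order; under 40% counts as early and over 60% as late, so it is central; the per cent of the stretch measures something else, the place on the way.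

Do B9-Cl6 and C7-Cl6 change one after the other? Along the path B9-Cl6 and C7-Cl6 change together. Along the path the bonds change in one stage.

Now I turn to C7-Cl6 and B9-Cl6 again. 75% into the stretch of the path in which the bonds change, the electronic energy at B3LYP-D3(BJ)/def2-SVP in the gas phase stands at 5.6 kcal/mol above the complex of the two partners; C5-B9 is 1.58 Å long (bond order 0.91), C7-Cl6 is 1.86 Å long (0.91), B9-Cl6 is 2.39 Å long (0.28). From the point at 75% of that stretch the energy has 12.2 kcal/mol yet to fall to the minimum at the product end of the path. The calculation finds a reaction energy of -6.6 kcal/mol in electronic energy between the minima at the two ends of the path at B3LYP-D3(BJ)/def2-SVP in the gas phase.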